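`C1O[C@@:5]12[C:9](=[O:8])[O:3][CH2:4]2`

Start with what sits on the reacting atoms. C5 is a spiro carbon with four heavy neighbours and no hydrogen: C9, C4, the epoxide oxygen and the epoxide methylene carbon. C9 is a carbonyl carbon, with a double bond to O8 and single bonds to O3 and C5. O3 is the ring oxygen of the ester group and stands between C9 and C4. C4 is a methylene carbon bonded to O3 and C5, and one of its two hydrogens is H4. Counting rings, the reactant has a four-membered lactone ring and a three-membered epoxide ring, and the two share one carbon.

The reaction as drawn: `C1O[C@@:5]12[C:9](=[O:8])[O:3][CH2:4]2>>[O+:8]#[C-:9].C1O[C@H:5]1[CH:4]=[O:3]`.

Reading the two sides against each other, the products are carbon monoxide, `[C-:9]#[O+:8]`, and an epoxide with an aldehyde group on C5, `[O:3]=[CH:4][C@H:5]1CO1`. Three bonds break: C9-C5, C9-O3 and C4-H4. One forms: C5-H4. O3-C4 rises to a double bond, the one of the aldehyde group, C9-O8 rises to a triple bond, and C9 leaves with O8 as carbon monoxide. C4 and C5 are directly bonded, so H4 has to travel across that one bond. The epoxide atoms other than C5 stand off the list of changing bonds.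

From the structures alone, one would expect a sequence here. The forecaster reasoned that C9-O3 would stretch before H4 moved. It thought that this would leave alkoxide-like charge on O3 and acylium-like character at C9. It reasoned that the push for the hydride shift would come from O3 at that stage. It thought that C5 would have to become electron-poor to take up H4, and that this would happen only as C9-C5 loosened. Two recognisable stages should then appear around one saddle point: ring opening at the acyl oxygen, then hydride shift with carbon-carbon cleavage. The forecaster judged that the transition state would lie midway between reactant and products in geometry. It reasoned that bonds would be breaking there while the hydride was still in flight. The forecaster argued that the hydride shift and the carbon-carbon cleavage would be the heavy part of the step. It thought that breaking a carbon-oxygen bond and a carbon-carbon bond against partial compensation would be expensive.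

Now along the path. Energies are given in electronic energy at B3LYP-D3(BJ)/def2-SVP in the gas phase, unless something else is named, and a barrier is counted from the minimum at the reactant end of the path. For what comes next, the charges are IAO charges and the bond orders are of Wiberg's kind, in the IAO basis. Four bonds to watch: the two single bonds at C9 and the two bonds that involve H4.

1% into the stretch of the path in which the bonds change, the electronic energy at B3LYP-D3(BJ)/def2-SVP in the gas phase stands at 27.6 kcal/mol above the minimum at the reactant end of the path; C5-H4 is 2.22 Å long (bond order 0.00), C9-C5 is 1.91 Å long (0.69), C4-H4 is 1.10 Å long (0.93), C9-O3 is 1.35 Å long (1.08).

Where on this stretch does the top of the climb lie? The transition state lies at 71% of the stretch of the path in which the bonds change. What does the molecule look like there, with H4 between C4 and C5? 71% into the stretch of the path in which the bonds change, the electronic energy at B3LYP-D3(BJ)/def2-SVP in the gas phase stands at 77.0 kcal/mol above the minimum at the reactant end of the path; C5-H4 is 1.70 Å long (bond order 0.22), C9-C5 is 2.70 Å long (0.07), C4-H4 is 1.20 Å long (0.65), C9-O3 is 2.31 Å long (0.16).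

Now the height of that point. The calculation finds a barrier in electronic energy above the minimum at the reactant end of the path at B3LYP-D3(BJ)/def2-SVP in the gas phase that comes to 77.0 kcal/mol. Beside it stands a barrier in electronic energy above the minimum at the reactant end of the path at ωB97M-V/def2-TZVP//B3LYP-D3(BJ)/def2-SVP in the gas phase that comes to 75.9 kcal/mol. On the energy side, the blind forecast of 58.0 kcal/mol for the barrier in electronic energy above the minimum at the reactant end of the path at B3LYP-D3(BJ)/def2-SVP in the gas phase lies 19.0 kcal/mol under the calculated value.

How far has each bond come at the saddle point? C9-O3 is further along than C4-H4 at the transition state, and at the transition state, C4-H4 is less advanced than C9-C5. Turning to the bond that H4 goes to, C9-O3 is further along than C5-H4 at the transition state, and C9-C5 is further along than C5-H4 at the transition state. The blind forecast that the transition state would be central holds: judged by how far the bond changes have come, the transition state is central.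

Do the bonds change together or one after the other? For the single bonds at C9, C9-C5 reaches half of its change at 33% of the stretch of the path in which the bonds change, and C9-O3 reaches half of its change at 41% of that stretch. For the two bonds to H4, C4-H4 reaches half of its change at 77% of that stretch, and C5-H4 reaches half of its change at 80% of that stretch. Along the path C4-H4 and C5-H4 change together. Across these two pairs, along the path C9-C5 changes before C5-H4, and along the path C9-O3 changes before C5-H4. Along the path C4-H4 lags behind C9-C5. The forecast that C9-C5 would break after C9-O3, together with the hydride shift, does not hold: C9-C5 reaches half of its change first. On the sequence, the blind forecast that C9-O3 would change before C4-H4 along the path holds: along the path C4-H4 lags behind C9-O3. The forecast that the path would run in two stages does not hold: the path has a single stage.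

One more stop, at the far side of the stretch: read the bond from H4 to C5 and the distance from C9 to C5.

99% into the stretch of the path in which the bonds change, the electronic energy at B3LYP-D3(BJ)/def2-SVP in the gas phase stands at 42.0 kcal/mol above the minimum at the reactant end of the path; C5-H4 is 1.14 Å long (bond order 0.83), C9-C5 is 2.95 Å long (0.00), C4-H4 is 1.81 Å long (0.05), C9-O3 is 2.45 Å long (0.06). The point at 99% of that stretch is not the path's end: its energy stands 33.5 kcal/mol above the minimum at the product end of the path. The step has a reaction energy of 8.5 kcal/mol in electronic energy between the minima at the two ends of the path at B3LYP-D3(BJ)/def2-SVP in the gas phase.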